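A: We begin at the reactant end of the path, before any bond has started to change, with the ester `C[C:4](=[O:3])[O:6][C@H:5](C(F)(F)F)[CH2:7]C#N`. Its carbonyl carbon C4 bears a methyl group, the carbonyl oxygen O3 and the ester oxygen O6.

B: Name what sits on the other side of O6.

A: O6 is joined to C5, which also carries the trifluoromethyl group and one hydrogen. C5 is bonded to C7, a methylene carbon that holds H7 and the cyano group.

B: Now show me the step as drawn.

A: The drawing is `C[C:4](=[O:3])[O:6][C@H:5](C(F)(F)F)[CH2:7]C#N>>C[C:4]([OH:3])=[O:6].N#C/[CH:7]=[CH:5]\C(F)(F)F`.

A: As drawn, from left to right, this step is an ester pyrolysis (syn elimination of an acid from a carboxylic or carbonic ester).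

B: Go through the bonds that the drawing changes.

A: H7-O3 forms, H7-C7 breaks and C5-O6 breaks. That makes one new bond and two lost ones. In the drawn products, C7-C5 rises to a double bond, O6-C4 rises to a double bond and C4-O3 drops to a single bond.

B: Then H7 goes from C7 to O3, the oxygen drawn with the double bond to C4.

A: Yes. The part with C4 leaves as the acid `C[C:4](=[O:6])[OH:3]`, and C5 and C7 stay in the alkene `N#C/[CH:7]=[CH:5]\C(F)(F)F`, with the trifluoromethyl group on C5 and the cyano group on C7. In the transition state, H7, O3, C4, O6, C5 and C7 form a ring of six atoms.

B: Give me the conventions for the numbers.

A: Unless the sentence names something else, read every energy as electronic energy at B3LYP-D3(BJ)/def2-SVP in the gas phase and every barrier as measured from the minimum at the reactant end of the path. The charges are IAO charges and the bond orders are of Wiberg's kind, in the IAO basis.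

B: Where does the transition state lie?

A: The transition state is reached at 42% of the stretch of the path in which the bonds change.

B: What do the bonds around H7 and the bond C5-O6 look like at that place?

A: At 42% of the stretch of the path in which the bonds change, the electronic energy at B3LYP-D3(BJ)/def2-SVP in the gas phase is 44.3 kcal/mol above the minimum at the reactant end of the path, with H7-O3 at 1.12 Å (bond order 0.53), H7-C7 at 1.52 Å (0.29), C5-O6 at 1.74 Å (0.55).

B: How high is the climb to that saddle point?

A: The calculation gives a 44.3 kcal/mol barrier at B3LYP-D3(BJ)/def2-SVP in the gas phase, in electronic energy, above the minimum at the reactant end of the path. Next to it stands a 48.3 kcal/mol barrier at ωB97M-V/def2-TZVP//B3LYP-D3(BJ)/def2-SVP in the gas phase, in electronic energy, above the minimum at the reactant end of the path.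

B: How far have the bond changes come there?

A: Judged by how far the bond changes have come at the transition state, 59% on average (under 40% early, over 60% late), the transition state is central; the per cent of the stretch says where it lies on the way, which is another measure. The path runs in one stage.

B: Where do H7-O3, H7-C7 and C5-O6 stand then, on the product side of the transition state?

A: At 97% of the stretch of the path in which the bonds change, the electronic energy at B3LYP-D3(BJ)/def2-SVP in the gas phase is 27.9 kcal/mol above the minimum at the reactant end of the path, with H7-O3 at 0.98 Å (bond order 0.79), H7-C7 at 1.95 Å (0.04), C5-O6 at 2.19 Å (0.11). From the point at 97% of that stretch the energy has 16.2 kcal/mol yet to fall to the minimum at the product end of the path. The step as drawn carries a reaction energy of 11.7 kcal/mol at B3LYP-D3(BJ)/def2-SVP in the gas phase, in electronic energy, between the minima at the two ends of the path.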